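At the reactant end of the path two separate molecules lie side by side, with every bond still as drawn. One is `COC(=O)[N-:9][N+:8](C)=[CH2:6]`, in which the methylene carbon C6 is doubly bonded to the positively charged nitrogen N8, and N8 is singly bonded to the negatively charged nitrogen N9. N8 also bears a methyl group, and N9 bears a methyl carbamate carbonyl. The other molecule is `NC(=O)[CH:4]=[CH2:5]`, an alkene whose carbon C4 carries the primary amide group while C5 is an unsubstituted methylene end. The product is `COC(=O)[N:9]1[N:8](C)[CH2:6][C@H:4](C(N)=O)[CH2:5]1`, a saturated ring of five atoms made up of N9, N8, C6, C4 and C5. Reading the two sides against each other gives the list of changes. C6-C4 forms and N9-C5 forms, so the three-atom unit of one molecule is joined at both of its ends to the two alkene carbons. C6-N8 drops to a single bond, and C4-C5 drops to a single bond. The formal charges on N8 and N9 are gone in the product, and C4 has become a stereocentre. The arrangement at the transition state is endo, with the amide alkene s-cis.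

Three things are open. How long are the two new contacts at the start of the stretch in which the bonds change? Where on that stretch does the transition state lie, and how high is it? Does the path show one stage or several?

Two conventions come in ahead of any number: the bond orders are of Wiberg's kind, in the IAO basis, and unless something else is named, an energy here is an electronic energy at B3LYP-D3(BJ)/def2-SVP in the gas phase, and a barrier is counted from the complex of the two partners. The place to look at the start is the pair of gaps between the ends of the two molecules, carbon to carbon on one side and nitrogen to carbon on the other: 1% into the stretch of the path in which the bonds change, the electronic energy at B3LYP-D3(BJ)/def2-SVP in the gas phase stands at 0.9 kcal/mol above the complex of the two partners; C6-C4 is 2.83 Å long (bond order 0.07), N9-C5 is 2.44 Å long (0.13).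

The next thing to locate is the top of the energy profile. In the calculation, the transition state lies at 39% of the stretch of the path in which the bonds change, and judged by how far the bond changes have come, the transition state is early. The optimised saddle point stands for a barrier of 3.8 kcal/mol in electronic energy above the complex of the two partners at B3LYP-D3(BJ)/def2-SVP in the gas phase. A single-point energy on the same geometries yields a barrier of 6.2 kcal/mol in electronic energy above the complex of the two partners at ωB97M-V/def2-TZVP//B3LYP-D3(BJ)/def2-SVP in the gas phase.

As for the course of the bond changes, along the path the bonds change in one stage. Each new bond has its own midpoint on the path. For the carbon-carbon contact, C6-C4 reaches half of its change at 60% of the stretch of the path in which the bonds change. For the nitrogen-carbon contact, N9-C5 reaches half of its change at 52% of that stretch.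

Beyond both midpoints, the same two distances and the energy are worth reading again on the product side of the saddle point: 76% into the stretch of the path in which the bonds change, the electronic energy at B3LYP-D3(BJ)/def2-SVP in the gas phase stands at 11.3 kcal/mol below the complex of the two partners; C6-C4 is 1.98 Å long (bond order 0.68), N9-C5 is 1.71 Å long (0.79).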